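`N#C[C:1]1=[C:9]([N+](=O)[O-])[C@@H:6]2O[C@H:2]1[CH:3]=[CH:7]2`

Two bonds have to be dealt with in this step, C6-C9 and C2-C1: `N#C[C:1]1=[C:9]([N+](=O)[O-])[C@@H:6]2O[C@H:2]1[CH:3]=[CH:7]2>>N#C[C:1]#[C:9][N+](=O)[O-].o1[cH:6][cH:7][cH:3][cH:2]1`. As drawn, from left to right, this step is a retro-Diels-Alder loss of an alkyne from a 7-oxanorbornadiene to a furan. The left side is one bicyclic molecule, `N#C[C:1]1=[C:9]([N+](=O)[O-])[C@H:6]2[CH:7]=[CH:3][C@@H:2]1O2`: a six-membered carbon ring spanned by an oxygen bridge. C2 and C6 are the two bridgehead carbons, and each carries one hydrogen. The six-membered ring has two carbon-carbon double bonds, C1-C9 and C3-C7. C1 carries the cyano group and C9 the nitro group, whose nitrogen bears a formal plus charge, balanced by a formal minus on one of its oxygens. C6-C9 and C2-C1 are the two ring bonds that flank the C1-C9 double bond, each running from a bridgehead to a carbon of that double bond. Both of them break, and that cuts the six-membered ring at two points. The right side holds two molecules: the alkyne `N#C[C:1]#[C:9][N+](=O)[O-]` and furan, `[cH:3]1[cH:7][cH:6]o[cH:2]1`, a five-membered ring of four carbons and the oxygen. In the alkyne, C1-C9 rises to a triple bond. In the furan, C6-C7 rises to a double bond, C3-C2 rises to a double bond, and C7-C3 drops to a single bond. The two reaction energies told here are taken between the separate, relaxed molecules of the two sides, as the product side's energy less the reactant side's; throughout this class one molecule becomes two; the geometries, the harmonic frequencies and the energies all come from one level, B3LYP-D3(BJ)/def2-SVP in the gas phase; free energies are for ideal gases at 298.15 K, each species at 1 atm. This step's reaction energy: 29.2 kcal/mol in electronic energy, 13.6 kcal/mol in free energy; the correction is -15.6 kcal/mol. -13.6 kcal/mol is the entropy term by itself: splitting one molecule into two trades vibration for translation and rotation; the rest of the correction, -2.0 kcal/mol, is zero-point energy and thermal enthalpy. Leaving the class aside and counting all 8,144 computed steps in which one molecule becomes two, none larger than 24 non-hydrogen atoms, the corrections centre on a median of -15.1 kcal/mol, with four in five between -17.1 kcal/mol and -13.3 kcal/mol; where no class is known, take 15.1 kcal/mol off the electronic reaction energy and keep a margin of 2.0 kcal/mol. That margin comes from the steps counted, most of which lose a small molecule, and does not hold for every class: many steps that split a molecule take off about 18 kcal/mol. Within the class, over 242 counted steps, the correction has its median at -15.6 kcal/mol; -17.3 kcal/mol to -14.8 kcal/mol holds four of five; this step's own correction lies inside that range. For a further step of the class: take 15.6 kcal/mol off its electronic reaction energy to obtain the one in free energy; margin 1.7 kcal/mol, as far as that range reaches from the median; the margins told here describe the correction's spread, not the reaction energy's accuracy. Worked on this step, the rule by the count of molecules gives 14.1 kcal/mol; computed: 13.6 kcal/mol; 0.5 kcal/mol apart, inside the count's margin of 2.0 kcal/mol. The class's rule on this step: 29.2 kcal/mol less 15.6 kcal/mol gives 13.6 kcal/mol, which is the computed value to the tenth; the nearer estimate is the class's.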